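Which bonds have to be made and broken in `C[C@:3]1([N+](=O)[O-])[CH:4]=[CH:8][CH2:9]1>>C/[C:3]([N+](=O)[O-])=[CH:4]/[CH:8]=[CH2:9]`? C3-C9 breaks, and it is the one bond that goes outright. No bond forms between atoms that were apart in the reactant. C3-C4 rises to a double bond and C8-C9 rises to a double bond, while C4-C8 drops to a single bond.

What does the starting structure hold? The reactant as drawn has a four-membered ring of carbon atoms with one double bond in it. C3 is the ring carbon that bears both the methyl group and the nitro group. C4 and C8 each carry one hydrogen and share the double bond. C9 is the methylene carbon, joined to C8 and to C3.

What becomes of these atoms? Cutting the link between C3 and C9 leaves an open chain of four carbon atoms in the sequence C3, C4, C8, C9. Four electrons are in play, two from the bond that breaks and two from the ring's double bond, and they end up in the two new double bonds at the ends of the chain. No hydrogen moves and no atom leaves, so reactant and product are isomers.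

What does the product look like? It is a conjugated diene with a methylene end at C9. The methyl group and the nitro group stay on C3, which is a stereocentre in the reactant and a doubly bonded carbon in the product. Across C3-C4 the product as drawn has the methyl group trans to C8 and the nitro group cis to it.

How high is the pass between ring and chain?

Energies are electronic, at B3LYP-D3(BJ)/def2-SVP; the barrier is counted from the minimum at the reactant end of the path; each number in a solvent rests on single points at the gas-phase geometries and is set against the gas phase; 0.5 kcal/mol or less counts as about the same. For the opening of the ring, the calculation finds a barrier of 35.4 kcal/mol in the gas phase. In acetonitrile the conductor-like model lowers the barrier by 1.1 kcal/mol and SMD lowers it by 0.6 kcal/mol. In toluene the conductor-like model lowers the barrier by 0.6 kcal/mol and SMD leaves it unchanged to the tenth of a kcal/mol: the second counts as about the same as in the gas phase. Acetonitrile and toluene leave the barrier about where the other does, 0.5 kcal/mol apart, both in the conductor-like model.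

By charge is meant the IAO charge. The labelled atoms as drawn are the four ring carbons C3, C4, C8 and C9, and the bonds that change at them are C3-C9, C3-C4, C4-C8 and C8-C9. The labelled atoms bear about as much charge, whatever its sign, at the transition state as at the reactant end of the path. Take 100 steps computed alike whose labelled atoms bear about as much charge, signs aside, at the transition state: acetonitrile in the conductor-like model lowers the barrier in 51 of them, leaves it about the same in 33 and raises it in 16; this step is among the 51 with the lower barrier; in SMD acetonitrile lowers this step's barrier.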